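You asked which bonds change in this step, and the drawing answers first: `[Au+:3]<-1(<-[P:4](C2CCCCC2)(C2CCCCC2)c2ccccc2-c2c(OC)cccc2OC)<-[CH:1]#[C:5]1CN[C:6](=[O:2])c1c2CCCCCCc2[nH]c(c1)=O>>[Au:3](<-[P:4](C1CCCCC1)(C1CCCCC1)c1ccccc1-c1c(OC)cccc1OC)/[CH:1]=[C:5]1/[O:2][C:6](c2c3CCCCCCc3[nH]c(=O)c2)=[NH+]C1`. As the drawing has it, C5-O2 forms while Au3-C5 breaks. The origin of both energies and geometries is OrbMol v2, a neural network potential. Now read the start atom by atom, beginning at the metal. The ligands on Au3 at the start include a dimethoxybiphenylyl dicyclohexylphosphine. That phosphine sits on Au3 through P4, and its phosphorus also carries the two cyclohexyl rings. The other partner on the metal is the alkyne C1-C5. An arrow shows a ligand atom that lends electrons to the metal, and arrows from neighbouring carbons stand for one side-on hold. C1 carries a hydrogen, and C5 carries a methylene group joined to a nitrogen. That nitrogen sits on C6, which holds O2 as a carbonyl and also joins a pyridone ring, itself fused to a carbocycle. What happens here is the attack of an amide oxygen on an alkyne bound to gold. At the finish, C5, O2, C6, the nitrogen and the methylene carbon make up one ring, and Au3 sits on C1 with P4 still attached.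

The drawing gives no shapes, and that leaves several questions. How far apart are C5 and O2 along the way? C5-O2 runs from 2.04 Å at the top to 1.48 Å at the finish. How does the gold let go of C5? At the outset Au3-C5 is 2.32 Å, at the top 2.74 Å, at the finish 2.96 Å. And what happens on its other carbon? At the outset Au3-C1 is 2.25 Å, at the top 2.12 Å, at the finish 2.06 Å. What becomes of the alkyne link? At the top C1-C5 reads 1.25 Å; it is 1.22 Å at the outset and 1.31 Å at the finish. How does the gold swing around C1? The angle Au3-C1-C5 moves from 78° at the outset to 106° at the top and to 122° at the finish. Does the phosphine hold its place across the metal? The angle P4-Au3-C1 goes from 176° at the top to 177° at the finish. What does the amide carbonyl do as O2 attacks? O2-C6 reads 1.24 Å at the top, against 1.21 Å at the outset and 1.29 Å at the finish.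

Now the energies. OrbMol v2 aims to copy ωB97M-V/def2-TZVPD; a small network taught at that level on like steps corrected its electronic energies. The system is a singly charged cation, computed without a counterion. The measure is gas-phase electronic energy, from the first minimum. The step requires a climb of 14.2 kcal/mol to the saddle point. One initial conformer lies behind the barrier. The end lies 1.9 kcal/mol above the start. Only this step of the cycle was computed.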